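`CC(C)(C)O[C:8]1=[CH:2][C:7](=O)[C@@H:4]1C`

How high is the barrier of the step drawn below, and how far does that number differ from one level of theory to the next?

The reactant has a ring of four atoms: C8, C2, C7 and C4. C8 carries a tert-butoxy group and is joined by the ring double bond to C2, which carries a hydrogen. C7 is the carbonyl carbon. C4, its neighbour in the ring, carries a methyl group and a hydrogen, and it is also bonded to C8. The reaction as drawn is `CC(C)(C)O[C:8]1=[CH:2][C:7](=O)[C@@H:4]1C>>CC(C)(C)O/[C:8](=[CH:4]/C)[CH:2]=[C:7]=O`. C7-C4 breaks, and the ring is gone. C7-C2 rises to a double bond, C8-C4 rises to a double bond, and C2-C8 drops to a single bond. The tert-butoxy group stays on C8 and the methyl group stays on C4. The step drawn here, read from left to right, is an electrocyclic ring opening of a cyclobutenone to a vinylketene.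

The saddle point and the minima on both sides were optimised at B3LYP-D3(BJ)/def2-SVP, and each other level in this answer is a single point on those structures. Two questions are open. What energy does each level assign to this saddle point? And what separates the two ends of the step at each level?

Read every energy as electronic energy at B3LYP-D3(BJ)/def2-SVP in the gas phase unless the sentence names something else, and every barrier as measured from the reactant at its lowest located minimum. The optimised saddle point stands at a barrier in electronic energy above the reactant at its lowest located minimum at B3LYP-D3(BJ)/def2-SVP in the gas phase that comes to 28.3 kcal/mol. The first single point on these structures yields a barrier in electronic energy above the reactant at its lowest located minimum at B3LYP/6-31G(d)//B3LYP-D3(BJ)/def2-SVP in the gas phase that comes to 29.3 kcal/mol. The next one yields a barrier in electronic energy above the reactant at its lowest located minimum at M06-2X/6-311+G(d,p)//B3LYP-D3(BJ)/def2-SVP in the gas phase that comes to 31.5 kcal/mol. The remaining one yields a barrier in electronic energy above the reactant at its lowest located minimum at ωB97X-D/6-311+G(d,p)//B3LYP-D3(BJ)/def2-SVP in the gas phase that comes to 33.3 kcal/mol.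

Now the two ends of the step, in the same order of levels. The optimised minima are separated by a reaction energy of 6.8 kcal/mol in electronic energy between the reactant and the product, each at its lowest located minimum at B3LYP-D3(BJ)/def2-SVP in the gas phase. The first single point yields a reaction energy of 9.0 kcal/mol in electronic energy between the reactant and the product, each at its lowest located minimum at B3LYP/6-31G(d)//B3LYP-D3(BJ)/def2-SVP in the gas phase. The next one yields a reaction energy of 7.2 kcal/mol in electronic energy between the reactant and the product, each at its lowest located minimum at M06-2X/6-311+G(d,p)//B3LYP-D3(BJ)/def2-SVP in the gas phase. The remaining one yields a reaction energy of 10.5 kcal/mol in electronic energy between the reactant and the product, each at its lowest located minimum at ωB97X-D/6-311+G(d,p)//B3LYP-D3(BJ)/def2-SVP in the gas phase.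

Two shifts of the barrier against the level of the geometry remain to be stated. First, going from B3LYP-D3(BJ)/def2-SVP to M06-2X/6-311+G(d,p)//B3LYP-D3(BJ)/def2-SVP, in electronic energy in the gas phase, raises the barrier, counted from the reactant at its lowest located minimum, by 3.2 kcal/mol. Second, going from B3LYP-D3(BJ)/def2-SVP to ωB97X-D/6-311+G(d,p)//B3LYP-D3(BJ)/def2-SVP, in electronic energy in the gas phase, raises the barrier, counted from the reactant at its lowest located minimum, by 5.0 kcal/mol.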